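What does this step build, and what does its barrier come to in two kinds of calculation?

Look at the drawing, and at what sits on the reacting atoms: `[N-:3]=[N+:1]=[O:5].FC(F)(F)c1ccc([C:8]#[CH:7])cc1>>FC(F)(F)c1ccc(-[c:8]2[o:5][n:1][n:3][cH:7]2)cc1`. The step drawn here, read from left to right, is a 1,3-dipolar cycloaddition of nitrous oxide to an alkyne.

Nitrous oxide, `[N-:3]=[N+:1]=[O:5]`, is a chain of three atoms and carries no substituent. N3 stands at one end with a formal negative charge, N1 stands in the middle with a formal positive charge and a double bond to each neighbour, and O5 stands at the other end, uncharged. The alkyne, `[CH:7]#[C:8]c1ccc(C(F)(F)F)cc1`, has two different ends, joined by the triple bond C8-C7. C7 is the terminal carbon and bears one hydrogen. C8 is the inner carbon and bears a benzene ring, and that ring carries a trifluoromethyl group at the position para to C8.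

Two bonds form. O5-C8 joins the oxygen end of nitrous oxide to the carbon that bears the aryl ring, and N3-C7 joins the nitrogen end to the carbon that bears the hydrogen. O5-N1 drops to a single bond, and C8-C7 drops to a double bond. The product, `FC(F)(F)c1ccc(-[c:8]2[cH:7][n:3][n:1][o:5]2)cc1`, has a new five-membered ring closed through those two bonds, and it holds no formal charges; C8 now bears O5 and the aryl ring, and C7 bears N3 and its hydrogen.

Geometries from B3LYP-D3(BJ)/def2-SVP; on them electronic energies in the gas phase, barriers from the separated molecules. This step's barrier is 23.4 kcal/mol at B3LYP-D3(BJ)/def2-SVP and 26.7 kcal/mol at B3LYP-D3(BJ)/def2-TZVP: it moves by +3.3 kcal/mol. The moves of 119 steps computed alike in its class have the median +3.2 kcal/mol; eight of ten are found in the span from +2.9 kcal/mol to +3.5 kcal/mol: this step lies inside that span. An estimate for a next step of the class computed alike: its barrier at B3LYP-D3(BJ)/def2-SVP and the class's median on top, 0.3 kcal/mol either way, for the barrier at B3LYP-D3(BJ)/def2-TZVP; eight of ten or more of the counted steps bear that out. By themselves this step's two barriers differ by 3.3 kcal/mol; the class's median added gives a sum of 26.6 kcal/mol, 0.1 kcal/mol away: within the allowance. This step belongs to the 119 steps counted.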